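Two reactions: `CO[B:2](OC)[CH2:4][C:3]#[CH:1].COC(=O)[CH:7]=[O:8]>>COC(=O)[C@@H:7]([CH:1]=[C:3]=[CH2:4])[O:8][B:2](OC)OC` and `CO[B:2](OC)[CH2:4][C:3]#[CH:1].CC(C)[CH:7]=[O:8]>>CO[B:2](OC)[O:8][C@@H:7](C(C)C)[CH:1]=[C:3]=[CH2:4]`.

The two reactions shown share their class: either one, taken from left to right as drawn, is a propargylboration of an aldehyde, in which the far end of the triple bond takes the carbonyl carbon over a ring of six.

A single group changes between the two: C7 carries a methoxycarbonyl group in the methoxycarbonyl member and an isopropyl group in the isopropyl member. The left-hand side of each reaction holds two molecules. One is the boron compound `[CH:1]#[C:3][CH2:4][B:2](OC)OC`, the same in both members, in which B2 bears two methoxy groups and is joined to the methylene carbon C4, and C4 is joined to the alkyne carbon C3, which is triply bonded to the end carbon C1. The other is an aldehyde, with C7 double-bonded to O8. The right-hand side of each reaction holds one molecule, an allene spanning C1, C3 and C4. Two bonds are new there: C1-C7 forms and B2-O8 forms. C4-B2 breaks. C3-C4 rises to a double bond, O8-C7 drops to a single bond, and C1-C3, triple on the left-hand side, is double on the right-hand side. The changed group stands directly on C7, an atom whose bonds change, on both sides of each reaction. It is attached through its own carbonyl carbon in the methoxycarbonyl member and through its central carbon in the isopropyl member.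

The reaction energies compared come from the single level B3LYP-D3(BJ)/def2-SVP, for the gas phase; reaction energies are ranked with their signs, the more negative being the lower, and not ranked at 1.0 kcal/mol or less apart; reactants and products keep the structures optimised at B3LYP-D3(BJ)/def2-SVP, where their harmonic frequencies are computed as well; a reaction energy is, for both members, the difference between the separate, relaxed molecules of the two sides, left-hand side subtracted from right-hand side; free energy is meant at 298.15 K, with each molecule as an ideal gas at 1 atm; a product that is one molecule has less free motion than the two reactants had, and only the free energy counts that loss of entropy.

The reaction energies in electronic energy are -54.0 kcal/mol (the methoxycarbonyl member) and -48.0 kcal/mol (the isopropyl member): the methoxycarbonyl member is lower in reaction energy by 6.0 kcal/mol.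

In free energy, -39.5 kcal/mol is computed as the reaction energy of the methoxycarbonyl member, -32.2 kcal/mol as that of the isopropyl member: the methoxycarbonyl member is lower in reaction energy by 7.3 kcal/mol.

On paper, the isopropyl member's reaction forwards and the methoxycarbonyl member's backwards add up to an exchange, whose energy is the isopropyl member's reaction energy less the methoxycarbonyl member's.

The methoxycarbonyl member's reaction energy shifts by +14.5 kcal/mol between electronic energy and free energy; the isopropyl member's shifts by +15.8 kcal/mol; the difference was +6.0 kcal/mol and becomes +7.3 kcal/mol: a change of 1.3 kcal/mol.

In this class, where 37 pairs of 41 reactions are counted, by size, reaction energies shift by 16.4 kcal/mol in the median and differences change by 1.0 kcal/mol; eight in ten differences change by no more than 1.3 kcal/mol; 26 pairs can be ranked in electronic energy, and in free energy the ranking is unchanged in 23, reversed in none and lost, as too close, in 3; this pair was itself counted for the class.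

If a pair is a new one of this class, the difference in electronic energy is kept as the estimate in free energy, with 1.3 kcal/mol either way covering eight cases out of ten; in 23 of the 26 ranked pairs the lower member stays the same; a difference changes by 1.0 kcal/mol in the median, a reaction energy on its own shifts by 16.4 kcal/mol: at least twice as much; the counts compare one setting with the other and give no verdict on the harmonic treatment.

Held against that rule, this pair's difference changes by 1.3 kcal/mol, within the rule's 1.3 kcal/mol; the ranking is the same both times: the methoxycarbonyl member lies lower in electronic energy and in free energy.

How often such an estimate holds was counted on some computed cases of the class; for further cases it may hold less often.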